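Note to self: read the drawing properly before touching any energy. The starting ether is `O=[N+]([O-])c1ccc(/[CH:8]=[CH:1]\[O:6][CH2:7][CH:9]=[CH2:5])cc1`. C8 carries a nitrophenyl ring and one hydrogen, and it is double-bonded to C1. C1 carries one hydrogen and O6, so the ether oxygen sits directly on that double bond, and the ring and O6 are drawn cis across it. Beyond O6 comes C7, a methylene, then C9, and C9 is double-bonded to the terminal methylene C5. The nitro group stands on the ring, para to C8, outside the reacting atoms. Every remaining position on C1, C7, C9 and C5 holds hydrogen, so the nitrophenyl ring is the only substituent on the reacting chain.

The step as drawn is `O=[N+]([O-])c1ccc(/[CH:8]=[CH:1]\[O:6][CH2:7][CH:9]=[CH2:5])cc1>>O=[N+]([O-])c1ccc([C@H:8]([CH2:5][CH:9]=[CH2:7])[CH:1]=[O:6])cc1`. C8-C5 forms as a new bond and O6-C7 breaks. C1-O6 rises to a double bond, C8-C1 drops to a single bond, C7-C9 rises to a double bond and C9-C5 drops to a single bond. What comes out is `[CH2:7]=[CH:9][CH2:5][C@H:8]([CH:1]=[O:6])c1ccc([N+](=O)[O-])cc1`, an aldehyde at C1, with C8 now carrying the ring, the aldehyde carbon and the allyl chain through C5.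

So where is the fork? It lies in the shape alone: both paths change the same bonds and reach the same product, and they go by name. Walk round the ring of the transition state and you meet six atoms: C8, C1, O6, C7, C9, C5, then back to C8. On the chair path these lie roughly as in the chair form of cyclohexane, and on the boat path roughly as in its boat form.

The forecaster reasoned that the chair would keep the forming and breaking bonds staggered. The forecaster reasoned that the boat would force eclipsing and bring its flagpole positions into contact. It argued that the nitro group would act alike on both paths. The forecaster expected that the chair path would have the lower barrier and would lie clearly below the boat path.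

For all energies in these notes: unless the sentence names something else, read every energy as electronic energy at ωB97M-V/def2-TZVP on geometries from B3LYP-D3(BJ)/def2-SVP in the gas phase and every barrier as measured from the reactant at its lowest located minimum. On the ordering of the two paths: the blind forecast that the chair path would have the lower barrier holds: the barrier in electronic energy above the reactant at its lowest located minimum at ωB97M-V/def2-TZVP//B3LYP-D3(BJ)/def2-SVP in the gas phase on the boat path, 36.9 kcal/mol, is higher than that on the chair path, 32.2 kcal/mol. The blind forecast of 4.0 kcal/mol for the gap by which the chair path would lie below the other, both barriers taken in electronic energy above the reactant at its lowest located minimum at ωB97M-V/def2-TZVP//B3LYP-D3(BJ)/def2-SVP in the gas phase, came out 0.7 kcal/mol too small, which counts as a hit.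

Written as one difference, the barrier in electronic energy above the reactant at its lowest located minimum at ωB97M-V/def2-TZVP//B3LYP-D3(BJ)/def2-SVP in the gas phase of the chair path lies 4.7 kcal/mol below that of the boat path, and the chair path is favoured over the boat path, of the paths computed. Next, the far end of both paths, the same aldehyde. The reaction energy in electronic energy between the reactant and the product, each at its lowest located minimum at ωB97M-V/def2-TZVP//B3LYP-D3(BJ)/def2-SVP in the gas phase on the boat path, -14.1 kcal/mol, and that on the chair path, -14.1 kcal/mol, are about the same.

Now to the saddle points themselves, and a convention to fix first: by bond order is meant the Wiberg bond order in the IAO basis, at B3LYP-D3(BJ)/def2-SVP. The chair saddle point has C8-C5 at 2.47 Å and O6-C7 at 2.02 Å at the chair transition state. The boat saddle point has C8-C5 at 2.56 Å and O6-C7 at 2.12 Å at the boat transition state. How far have the two drawn bonds come overall? The mean share of their change in bond order that the two forming and breaking bonds have made at the boat transition state, 47%, and that at the chair transition state, 44%, are about the same. How evenly do they share the change? The synchronicity at the chair transition state, 0.60, is larger than that at the boat transition state, 0.53. Which of the two has come further at each saddle point? At the chair transition state, C8-C5 is less advanced than O6-C7, and at the boat transition state, C8-C5 is less advanced than O6-C7. Where along the path do the saddle points stand? The transition state is central in both paths.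

One more pair of barriers goes in these notes, from the method that supplied the geometries. The barrier in electronic energy above the reactant at its lowest located minimum at B3LYP-D3(BJ)/def2-SVP in the gas phase on the chair path, 26.5 kcal/mol, is lower than that on the boat path, 30.0 kcal/mol.

And does the O6-C7 distance at the transition state go along with the barrier? In this pair the lower barrier in electronic energy above the reactant at its lowest located minimum at ωB97M-V/def2-TZVP//B3LYP-D3(BJ)/def2-SVP in the gas phase goes with the shorter O6-C7 distance at the transition state.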